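`C[C:6](C)(c1ccccc1)[C:2](=O)[N-:9][Cl:4]`

What does swapping the cyano group on C6 for a phenyl ring do to this shift of carbon from C2 to N9?

Phenyl member as drawn: `C[C:6](C)(c1ccccc1)[C:2](=O)[N-:9][Cl:4]>>C[C:6](C)(c1ccccc1)[N:9]=[C:2]=O.[Cl-:4]`. Cyano member as drawn: `C[C:6](C)(C#N)[C:2](=[O:8])[N-:9][Cl:4]>>C[C:6](C)(C#N)[N:9]=[C:2]=[O:8].[Cl-:4]`. Reading the drawings: C6 holds two methyl groups plus the varied group and is bonded to C2, the carbonyl carbon. C2 is bonded to the anionic nitrogen N9, which also holds the chlorine Cl4. Three bonds change outright, all in the same step: C6-N9 forms, C6-C2 breaks, N9-Cl4 breaks, and chloride leaves. C2-N9 rises to a double bond. So the varied group sits right on a reacting atom: C6 gains one bond and loses one, while the bond from C6 to the group itself stays in both drawings.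

Open questions for myself: how high is each barrier, what happens at each saddle point, and where does each step end?

Ground rules for these notes: energies are given in electronic energy at ωB97M-V/def2-TZVP//B3LYP-D3(BJ)/ma-def2-SVP (with p functions on hydrogen) in a conductor-like polarizable continuum model of water and a barrier is counted from the reactant at its lowest located minimum, unless something else is named; the geometries were optimised in that medium too. Now the barrier itself: from the cyano member to the phenyl member the barrier in electronic energy above the reactant at its lowest located minimum at ωB97M-V/def2-TZVP//B3LYP-D3(BJ)/ma-def2-SVP (with p functions on hydrogen) in a conductor-like polarizable continuum model of water goes down by 4.0 kcal/mol, from 27.2 kcal/mol to 23.2 kcal/mol.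

On to the saddle points. Conventions for what comes next: the bond orders are of Wiberg's kind, in the IAO basis and the charges are IAO charges, at B3LYP-D3(BJ)/ma-def2-SVP (with p functions on hydrogen). Placement along the path: the transition state is central in both members.

The group stands on C6. The bonds to ask about now are the two at C6. In the cyano member, how do C6-C2 and C6-N9 stand against each other? C6-C2 is further along than C6-N9 at the transition state of the cyano member. Then N9-Cl4, the bond to chlorine, in the same member: at the transition state of the cyano member, C6-N9 is less advanced than N9-Cl4. For the phenyl member, take N9-Cl4 as the reference: at the transition state of the phenyl member, C6-N9 is less advanced than N9-Cl4, and N9-Cl4 is further along than C6-C2 at the transition state of the phenyl member.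

Across the pair, the two members are about the same in the mean share of their change in bond order that the three forming and breaking bonds have made, the charge on N9, the charge on Cl4 and the synchronicity, all at the transition state.

Now the two carbons joined by C6-C2, compared member by member: the charge on C6 at the transition state of the phenyl member, 0.10 e, is more positive than that at the transition state of the cyano member, 0.06 e, and the charge on C2 at the transition state of the phenyl member, 0.40 e, is more negative than that at the transition state of the cyano member, 0.44 e.

Where does each step end? The reaction energy in electronic energy between the separate, relaxed molecules of the two sides at ωB97M-V/def2-TZVP//B3LYP-D3(BJ)/ma-def2-SVP (with p functions on hydrogen) in a conductor-like polarizable continuum model of water for the phenyl member, -38.3 kcal/mol, is lower than that for the cyano member, -30.0 kcal/mol.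

To keep beside the first pair of barriers: the barrier in electronic energy above the reactant at its lowest located minimum at B3LYP-D3(BJ)/ma-def2-SVP (with p functions on hydrogen) in a conductor-like polarizable continuum model of water for the cyano member, 18.0 kcal/mol, is higher than that for the phenyl member, 14.4 kcal/mol.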